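`C[C:1](C)([C:5](=[O:7])[O-:2])[C:4](c1c(F)c(F)c(F)c(F)c1F)=[O:6]`

Start with what sits around the bond in question. C1 is a fully substituted carbon with four carbon neighbours: two methyl groups, the carboxylate carbon C5 and the ketone carbon C4. It carries no hydrogen. C4 bears the carbonyl oxygen O6 and a pentafluorophenyl ring, whose six ring carbons hold five fluorines. The single negative charge starts on the carboxylate oxygen O2.

The step as drawn is `C[C:1](C)([C:5](=[O:7])[O-:2])[C:4](c1c(F)c(F)c(F)c(F)c1F)=[O:6]>>C[C:1](C)=[C:4](c1c(F)c(F)c(F)c(F)c1F)[O-:6].[C:5](=[O:7])=[O:2]`.

The step drawn here, read from left to right, is a loss of carbon dioxide from a beta-keto carboxylate.

Reading the drawing forward, C1-C5 breaks and no new bond forms. C1-C4 and O2-C5 rise to double bonds, and C4-O6 drops to a single bond. The negative charge ends on O6, and C5 leaves with O2 and O7 as a neutral molecule.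

How hard should that be? The forecaster reasoned that the pentafluorophenyl ring would stabilise the forming enolate. It thought that this would make the step easier than with a plain alkyl or phenyl ketone. It also judged that the two methyl groups on C1 would give some help to the forming double bond. The forecaster assumed that the well-solvated carboxylate would keep the barrier from collapsing. The forecaster concluded that the barrier should sit somewhat below that of a simple beta-keto carboxylate. The far end of the step was expected to lie downhill on the electronic surface. The forecaster argued that the very stable carbon dioxide and the enolate would outweigh the lost carbon-carbon bond and the lost carboxylate solvation.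

One saddle point can carry several numbers for its barrier, each correct for its own setting, so the setting comes first. To put a height on this climb: unless something else is named, an energy here is an electronic energy at ωB97M-V/def2-TZVP on geometries from B3LYP-D3(BJ)/ma-def2-SVP (with p functions on hydrogen) in a conductor-like polarizable continuum model of water and a barrier is counted from the reactant at its lowest located minimum; the geometries were optimised in that medium too.

For this loss of carbon dioxide, the calculation finds a 17.0 kcal/mol barrier at ωB97M-V/def2-TZVP//B3LYP-D3(BJ)/ma-def2-SVP (with p functions on hydrogen) in a conductor-like polarizable continuum model of water, in electronic energy, above the reactant at its lowest located minimum.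

The blind forecast of 20.0 kcal/mol for the barrier in electronic energy above the reactant at its lowest located minimum at ωB97M-V/def2-TZVP//B3LYP-D3(BJ)/ma-def2-SVP (with p functions on hydrogen) in a conductor-like polarizable continuum model of water proved 3.0 kcal/mol too high.

Next, the same structures go through other methods. With the saddle point and the minima on both sides kept as optimised at B3LYP-D3(BJ)/ma-def2-SVP (with p functions on hydrogen), the barrier in electronic energy above the reactant at its lowest located minimum in a conductor-like polarizable continuum model of water comes to 14.4 kcal/mol at B3LYP-D3(BJ)/ma-def2-SVP (with p functions on hydrogen), 15.7 kcal/mol at M06-2X/def2-TZVP, 14.5 kcal/mol at PBE0-D3(BJ)/def2-TZVP, 16.4 kcal/mol at ωB97X-D/def2-TZVP and 17.0 kcal/mol at ωB97M-V/def2-TZVP.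

Last comes the surrounding medium, tried three ways. Going from the gas phase to a conductor-like polarizable continuum model of dichloromethane at B3LYP-D3(BJ)/ma-def2-SVP (with p functions on hydrogen), both on the geometries optimised in a conductor-like polarizable continuum model of water, in electronic energy, raises the barrier, counted from the reactant at its lowest located minimum, by 8.9 kcal/mol. Next, going from the gas phase to a conductor-like polarizable continuum model of acetonitrile at B3LYP-D3(BJ)/ma-def2-SVP (with p functions on hydrogen), both on the geometries optimised in a conductor-like polarizable continuum model of water, in electronic energy, raises the barrier, counted from the reactant at its lowest located minimum, by 9.9 kcal/mol. Finally, going from the gas phase to a conductor-like polarizable continuum model of water at B3LYP-D3(BJ)/ma-def2-SVP (with p functions on hydrogen), both on the geometries optimised in a conductor-like polarizable continuum model of water, in electronic energy, raises the barrier, counted from the reactant at its lowest located minimum, by 10.1 kcal/mol.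

Now to where the step leads. The path shows a 12.8 kcal/mol reaction energy at B3LYP-D3(BJ)/ma-def2-SVP (with p functions on hydrogen) in a conductor-like polarizable continuum model of water, in electronic energy, between the minima at the two ends of the path. It also shows a 13.4 kcal/mol reaction energy at ωB97M-V/def2-TZVP//B3LYP-D3(BJ)/ma-def2-SVP (with p functions on hydrogen) in a conductor-like polarizable continuum model of water, in electronic energy, between the minima at the two ends of the path. The products have a 17.7 kcal/mol reaction energy at ωB97M-V/def2-TZVP//B3LYP-D3(BJ)/ma-def2-SVP (with p functions on hydrogen) in a conductor-like polarizable continuum model of water, in electronic energy, between the separate, relaxed molecules of the two sides.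

The blind forecast of -8.0 kcal/mol for the reaction energy in electronic energy between the separate, relaxed molecules of the two sides at ωB97M-V/def2-TZVP//B3LYP-D3(BJ)/ma-def2-SVP (with p functions on hydrogen) in a conductor-like polarizable continuum model of water proved 25.7 kcal/mol too low.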